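Two bonds have to be dealt with in `O[C:3]#[C:2][CH2:6][O:1]O>>O[C:3](=[C:2]=[CH2:6])[O:1]O`: O1-C3 has to be made and C6-O1 has to be broken. A carbon-oxygen bond forms, a carbon-oxygen bond breaks, a carbon-carbon single bond becomes a double bond and a carbon-carbon triple bond becomes a double bond: this pattern the step shares with the other members of its class, steps that start from one molecule, all from two public data sets, all recomputed at one level. In the steps of one class the same bonds change and the same ones share an atom; the members have at most 8 non-hydrogen atoms.

The reactant is an open chain of three carbons, C3, C2 and C6, with oxygen at both ends. C3 and C2 are joined by a triple bond, which makes the molecule an alkyne. C3 carries a hydroxyl group, and that group and C2 are its only two neighbours. C6 is a methylene carbon, bonded to C2 on one side and to O1 on the other. O1 is the inner oxygen of a hydroperoxy group, and the hydrogen of that group sits on the outer oxygen. O1 and C3 stand three bonds apart in the reactant: O1 to C6, C6 to C2, C2 to C3. At the saddle point, O1, C3, C2 and C6 form a ring of four atoms. The hydroperoxy group changes carbon in this step, from C6 to C3, and stays attached through O1. C3-C2 drops to a double bond and C6-C2 rises to a double bond. The product is an allene: C2 stands between two double bonds, C6 is a methylene end, and C3 bears both the hydroxyl group and the hydroperoxy group.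

B3LYP-D3(BJ)/def2-SVP, gas phase, for energies, geometries and harmonic frequencies alike; in this class one molecule passes through the saddle point, and both barriers count from the minimum at the reactant end of the path. The zero-point energy is the vibrational energy left at absolute zero; the saddle point's share less the starting point's is added to the electronic barrier. This step's barrier: 52.0 kcal/mol in electronic energy, 50.2 kcal/mol with zero-point energy; the correction is -1.8 kcal/mol. Counted over 33 of the class's steps, the correction has a median of -1.7 kcal/mol; the middle four fifths reach from -2.1 kcal/mol to -1.5 kcal/mol; the step told here lies inside that range. Taking 1.7 kcal/mol off the electronic barrier of each of these steps gave the one with zero-point energy to within 0.4 kcal/mol in at least four cases in five: the margin to keep. Here: 52.0 kcal/mol less 1.7 kcal/mol leaves 50.3 kcal/mol, against 50.2 kcal/mol computed: 0.1 kcal/mol apart, inside the margin.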